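`CC[C:8](C(=O)OC)=[N+:2]=[N-:5].c1cc([C:7]#[CH:1])co1`

Two bonds to make, C8-C7 and N5-C1, and the drawing tells me where they go: `CC[C:8](C(=O)OC)=[N+:2]=[N-:5].c1cc([C:7]#[CH:1])co1>>CC[C@@:8]1(C(=O)OC)[N:2]=[N:5][CH:1]=[C:7]1c1ccoc1`. C8 is the diazo carbon of `CC[C:8](=[N+:2]=[N-:5])C(=O)OC`, and it carries the ethyl group and the ester group. N5 is the terminal nitrogen. C7 and C1 are the alkyne carbons of `[CH:1]#[C:7]c1ccoc1`. C7 bears the furan ring and C1 bears the hydrogen. C8-N2 drops to a single bond. C7-C1 is triple in the alkyne and double in the product. The new ring holds five atoms: C8, N2, N5, C1 and C7.

As drawn, from left to right, this step is a 1,3-dipolar cycloaddition of a diazo compound to an alkyne.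

So I know which atoms have to meet. Now the open questions. How high is the barrier? Which number do I call the barrier? What becomes of it when I change the kind of energy? What becomes of it when I change the level on the same geometries?

I need a convention before I need a number. Here the level is ωB97M-V/def2-TZVP//B3LYP-D3(BJ)/def2-SVP in the gas phase, energies are told in electronic energy and a barrier is measured from the separated molecules, save where something else is named.

I start from the bare electronic energy. The calculation gives a barrier of 18.6 kcal/mol in electronic energy above the separated molecules at ωB97M-V/def2-TZVP//B3LYP-D3(BJ)/def2-SVP in the gas phase.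

I add zero-point energy and write down a barrier of 19.1 kcal/mol in electronic energy with zero-point energy above the separated molecules at ωB97M-V/def2-TZVP//B3LYP-D3(BJ)/def2-SVP in the gas phase. At B3LYP-D3(BJ)/def2-SVP in the gas phase, electronic energy with zero-point energy in place of electronic energy moves the barrier, counted from the separated molecules, by 0.5 kcal/mol: the two values count as about the same.

I move on to enthalpy and get a barrier of 18.8 kcal/mol in enthalpy above the separated molecules at ωB97M-V/def2-TZVP//B3LYP-D3(BJ)/def2-SVP in the gas phase. At B3LYP-D3(BJ)/def2-SVP in the gas phase, enthalpy in place of electronic energy moves the barrier, counted from the separated molecules, by 0.2 kcal/mol: the two values count as about the same.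

Now free energy. The free energy of activation is the difference in Gibbs free energy between the saddle point and the separated molecules in a chosen standard state. I take the harmonic treatment and get a barrier of 31.6 kcal/mol in free energy (harmonic, 1 atm) above the separated molecules at ωB97M-V/def2-TZVP//B3LYP-D3(BJ)/def2-SVP in the gas phase. At B3LYP-D3(BJ)/def2-SVP in the gas phase, free energy (harmonic, 1 atm) in place of electronic energy raises the barrier, counted from the separated molecules, by 13.0 kcal/mol.

I switch the low modes to the treatment after Grimme and note a barrier of 32.9 kcal/mol in free energy (low modes after Grimme, 1 atm) above the separated molecules at ωB97M-V/def2-TZVP//B3LYP-D3(BJ)/def2-SVP in the gas phase. At B3LYP-D3(BJ)/def2-SVP in the gas phase, free energy (low modes after Grimme, 1 atm) in place of electronic energy raises the barrier, counted from the separated molecules, by 14.3 kcal/mol.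

One choice remains, the standard state. I change it for the harmonic treatment and reach a barrier of 29.7 kcal/mol in free energy (harmonic, 1 M) above the separated molecules at ωB97M-V/def2-TZVP//B3LYP-D3(BJ)/def2-SVP in the gas phase. With the low modes after Grimme, the same change of standard state gives me a barrier of 31.0 kcal/mol in free energy (low modes after Grimme, 1 M) above the separated molecules at ωB97M-V/def2-TZVP//B3LYP-D3(BJ)/def2-SVP in the gas phase.

That settles the kinds of energy. Now the level. I keep every geometry as it stands and change the method that supplies the energy. With the saddle point and the minima on both sides kept as optimised at B3LYP-D3(BJ)/def2-SVP, the barrier in electronic energy above the separated molecules in the gas phase comes to 14.1 kcal/mol at B3LYP-D3(BJ)/def2-SVP, 17.7 kcal/mol at B3LYP-D3(BJ)/def2-TZVP, 16.5 kcal/mol at PBE0-D3(BJ)/def2-TZVP and 18.6 kcal/mol at ωB97M-V/def2-TZVP.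

I measure two of these against the geometry's own level. Going from B3LYP-D3(BJ)/def2-SVP to B3LYP-D3(BJ)/def2-TZVP//B3LYP-D3(BJ)/def2-SVP, in electronic energy in the gas phase, raises the barrier, counted from the separated molecules, by 3.6 kcal/mol. Going from B3LYP-D3(BJ)/def2-SVP to PBE0-D3(BJ)/def2-TZVP//B3LYP-D3(BJ)/def2-SVP, in electronic energy in the gas phase, raises the barrier, counted from the separated molecules, by 2.4 kcal/mol.

Where does the step lead? I note a reaction energy that comes to -40.4 kcal/mol in electronic energy between the minima at the two ends of the path at B3LYP-D3(BJ)/def2-SVP in the gas phase. I also note a reaction energy that comes to -44.6 kcal/mol in electronic energy between the minima at the two ends of the path at ωB97M-V/def2-TZVP//B3LYP-D3(BJ)/def2-SVP in the gas phase.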